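Take the ring of five atoms that the reacting atoms form at the transition state, and read it off the reaction as drawn: `CCC(=O)[C:5](=[CH2:9])[CH2:1][O:2][S@@:8](C)=O>>CCC(=O)[C:5]([CH2:9][S@:8](C)(=O)=[O:2])=[CH2:1]`. The ring runs from C1 to O2, on to S8, across to C9, through C5 and back to C1. As drawn, from left to right, this step is a [2,3] rearrangement of an allyl sulfinate to an allyl sulfone. In the reactant, S8 carries a methyl group and a doubly bonded oxygen, and it is tied through O2 to C1. C5 bears the ketone carbonyl and a double bond to C9. Reading across the arrow, C9-S8 forms and C1-O2 breaks. C5-C1 rises to a double bond, C9-C5 drops to a single bond, and O2-S8 rises to a double bond.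

A sceptic asks what has to be known before anything is called the barrier of this step. How high is the saddle point? Which kind of energy is being quoted? Does the figure stay put when the method changes, and when a continuum surrounds the molecule? And where does the step end?

A convention comes ahead of any figure: what follows is electronic energy at ωB97M-V/def2-TZVP on geometries from B3LYP-D3(BJ)/def2-SVP in the gas phase wherever nothing else is named, with each barrier counted from the reactant at its lowest located minimum. On that footing, the calculation arrives at a barrier of 33.4 kcal/mol at ωB97M-V/def2-TZVP//B3LYP-D3(BJ)/def2-SVP in the gas phase, in electronic energy, above the reactant at its lowest located minimum.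

Is bare electronic energy enough? The vibrations of the molecule are the next thing to ask about. Zero-point energy enters with a barrier of 32.5 kcal/mol at ωB97M-V/def2-TZVP//B3LYP-D3(BJ)/def2-SVP in the gas phase, in electronic energy with zero-point energy, above the reactant at its lowest located minimum. The next kind of energy brings a barrier of 32.1 kcal/mol at ωB97M-V/def2-TZVP//B3LYP-D3(BJ)/def2-SVP in the gas phase, in enthalpy, above the reactant at its lowest located minimum.

The free energy of activation is the difference in Gibbs free energy between the transition state and the reactant, the quantity that enters the rate constant of a step. For this saddle point the value is a barrier of 33.5 kcal/mol at ωB97M-V/def2-TZVP//B3LYP-D3(BJ)/def2-SVP in the gas phase, in free energy (harmonic, 1 atm), above the reactant at its lowest located minimum. What happens when the low modes get their own treatment? That route leads to a barrier of 33.0 kcal/mol at ωB97M-V/def2-TZVP//B3LYP-D3(BJ)/def2-SVP in the gas phase, in free energy (low modes after Grimme, 1 atm), above the reactant at its lowest located minimum. The standard state remains to be checked, and the other choice brings a barrier of 33.5 kcal/mol at ωB97M-V/def2-TZVP//B3LYP-D3(BJ)/def2-SVP in the gas phase, in free energy (harmonic, 1 M), above the reactant at its lowest located minimum and a barrier of 33.0 kcal/mol at ωB97M-V/def2-TZVP//B3LYP-D3(BJ)/def2-SVP in the gas phase, in free energy (low modes after Grimme, 1 M), above the reactant at its lowest located minimum.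

Now the method. What does each level say about the same structures? Keeping the structures of the saddle point and of the minima on both sides as B3LYP-D3(BJ)/def2-SVP gave them, the barrier in electronic energy above the reactant at its lowest located minimum in the gas phase is 34.1 kcal/mol at B3LYP-D3(BJ)/def2-SVP, 32.5 kcal/mol at B3LYP-D3(BJ)/6-31G(d), 26.6 kcal/mol at B3LYP-D3(BJ)/def2-TZVP, 38.2 kcal/mol at ωB97X-D/6-311+G(d,p) and 33.4 kcal/mol at ωB97M-V/def2-TZVP. How far does each stand from the level that supplied the geometries? From B3LYP-D3(BJ)/def2-SVP to B3LYP-D3(BJ)/6-31G(d)//B3LYP-D3(BJ)/def2-SVP the barrier, counted from the reactant at its lowest located minimum, falls by 1.6 kcal/mol; both barriers are in electronic energy in the gas phase. With the triple-zeta basis, from B3LYP-D3(BJ)/def2-SVP to B3LYP-D3(BJ)/def2-TZVP//B3LYP-D3(BJ)/def2-SVP the barrier, counted from the reactant at its lowest located minimum, falls by 7.5 kcal/mol; both barriers are in electronic energy in the gas phase. For the other functional with its own basis set, from B3LYP-D3(BJ)/def2-SVP to ωB97X-D/6-311+G(d,p)//B3LYP-D3(BJ)/def2-SVP the barrier, counted from the reactant at its lowest located minimum, rises by 4.1 kcal/mol; both barriers are in electronic energy in the gas phase.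

What remains is the surrounding medium, and four continuum treatments answer for it. Going from the gas phase to a conductor-like polarizable continuum model of acetonitrile at B3LYP-D3(BJ)/def2-SVP, in electronic energy, lowers the barrier, counted from the reactant at its lowest located minimum, by 4.2 kcal/mol. With the second model, going from the gas phase to the SMD (solvation model based on density) continuum model of acetonitrile at B3LYP-D3(BJ)/def2-SVP, in electronic energy, lowers the barrier, counted from the reactant at its lowest located minimum, by 3.9 kcal/mol. The other solvent comes next: going from the gas phase to a conductor-like polarizable continuum model of toluene at B3LYP-D3(BJ)/def2-SVP, in electronic energy, lowers the barrier, counted from the reactant at its lowest located minimum, by 2.2 kcal/mol. Its second model completes the set: going from the gas phase to the SMD (solvation model based on density) continuum model of toluene at B3LYP-D3(BJ)/def2-SVP, in electronic energy, lowers the barrier, counted from the reactant at its lowest located minimum, by 1.6 kcal/mol.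

Where does the step lead, then, once S8 holds C9?

The step shows a reaction energy of 2.3 kcal/mol at B3LYP-D3(BJ)/def2-SVP in the gas phase, in electronic energy, between the minima at the two ends of the path.

It also shows a reaction energy of -13.2 kcal/mol at ωB97M-V/def2-TZVP//B3LYP-D3(BJ)/def2-SVP in the gas phase, in electronic energy, between the minima at the two ends of the path.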